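Does either of the two new bonds get ahead of the other on the way to the ring? Start with what is drawn: `CC[N+:8](=[CH2:6])[O-:2].CCOC(=O)C[C:5]#[CH:9]>>CCOC(=O)C[C:5]1=[CH:9][O:2][N:8](CC)[CH2:6]1`. As drawn, from left to right, this step is a 1,3-dipolar cycloaddition of a nitrone to an alkyne. Partner A is `[CH2:6]=[N+:8]([O-:2])CC`, which bears O2, C6 and N8, and partner B is `[CH:9]#[C:5]CC(=O)OCC`, which bears C5 and C9.

Reading the labels, two bonds form, C6-C5 and O2-C9, so a ring of five atoms closes through C5, C9, O2, N8 and C6. C6-N8 drops to a single bond. C5-C9 is a triple bond on the left and a double bond on the right. N8 carries the ethyl group, C9 carries only a hydrogen, and a methylene joins C5 to the ester group. Partner B has two unlike ends, and partner A offers a carbon at one end and an oxygen at the other. What has to be known, then? How long are the new bonds at the transition state, how far has each come, which partner gives electrons, and what does the climb cost?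

Lengths come first. The optimised transition state has C6-C5 at 2.18 Å and O2-C9 at 2.11 Å at the transition state. For comparison, the finished ring has C6-C5 measuring 1.51 Å at the product end of the path and O2-C9 measuring 1.36 Å.

A sceptic asks for a second measure, and bond orders are one. The charges are IAO charges and the bond orders are of Wiberg's kind, in the IAO basis, at B3LYP-D3(BJ)/def2-SVP. In the calculation, the new bonds carry a bond order of 0.34 for C6-C5 at the transition state and a bond order of 0.33 for O2-C9. How far does that take each of them? C6-C5 has covered 34% of the way to its product bond order, and O2-C9 has covered 30% of the way to its product bond order. Is either one ahead, then? At the transition state, C6-C5 and O2-C9 are about equally far along.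

What of the bonds that the partners bring with them? Computed values are a bond order of 1.40 for C6-N8 at the transition state, a bond order of 2.49 for C5-C9 and a bond order of 1.23 for N8-O2. Where does this place the saddle point between the two ends? The two forming bonds have made 32% of their change in bond order on average, and this is an early transition state. Does the path pause anywhere on the way? The path has a single stage.

Which partner gives electrons? Charge flow is the thing to check: partner A has given up 0.05 e of charge at the transition state, and partner B has taken up 0.05 e of charge at the transition state. The frontier orbitals are the next thing to check, and the gap from the HOMO of partner B to the LUMO of partner A at B3LYP-D3(BJ)/def2-SVP, 6.6 eV, is larger than the gap from the HOMO of partner A to the LUMO of partner B at B3LYP-D3(BJ)/def2-SVP, 6.1 eV.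

Now the cost. The level is ωB97X-D/def2-SVP//B3LYP-D3(BJ)/def2-SVP in the gas phase, the energies are given in electronic energy and a barrier is counted from the separated molecules, unless something else is named. The climb comes out as an 8.9 kcal/mol barrier at ωB97X-D/def2-SVP//B3LYP-D3(BJ)/def2-SVP in the gas phase, in electronic energy, above the separated molecules. What does it take to bend each partner into shape, and what comes back from their interaction? The electronic distortion energy of partner A at B3LYP-D3(BJ)/def2-SVP in the gas phase, 12.7 kcal/mol, is larger than that of partner B, 11.4 kcal/mol. The 12.7 kcal/mol of electronic energy to distort partner A, the 11.4 kcal/mol of electronic energy to distort partner B and the electronic interaction energy of -18.0 kcal/mol between them add up to the barrier of 6.1 kcal/mol in electronic energy above the separated molecules at B3LYP-D3(BJ)/def2-SVP in the gas phase.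

Where does the step end? The step closes with a reaction energy of -57.4 kcal/mol at ωB97X-D/def2-SVP//B3LYP-D3(BJ)/def2-SVP in the gas phase, in electronic energy, between the separate, relaxed molecules of the two sides. On the same geometries the more reliable ωB97M-V/def2-TZVP gives this step a barrier of 11.5 kcal/mol and a reaction energy of -51.6 kcal/mol.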